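Which groups sit on the reacting atoms in `CO[C:2](=[S:3])[O:8][c:4]1ccc(-c2ccc(Br)cc2)cc1>>CO[C:2]([S:3][c:4]1ccc(-c2ccc(Br)cc2)cc1)=[O:8]`?

As drawn, from left to right, this step is a 1,3 shift of an aryl group from oxygen to sulfur in O-aryl thiono compounds.

What is the molecule on the left? It is a thionocarbonate. Its centre is C2, a carbon with no hydrogen and three neighbours: the oxygen of a methoxy group, S3 through a double bond, and O8 through a single bond. S3 has C2 as its sole neighbour, while O8 bridges C2 and C4.

What does the aryl group consist of? It is a biphenyl unit with C4 as its point of attachment. C4 is a ring carbon, and its two ring neighbours each carry a hydrogen atom. The position para to C4 holds the link to the second benzene ring, and that ring bears a bromine atom para to the link.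

What is the molecule on the right? It is a thiocarbonate. C2 keeps its methoxy group and now has O8 as a carbonyl oxygen, with O8 bound to C2 alone. S3 bridges C2 and C4.

Which bonds are new on the product side, and which are gone? C4-S3 forms as a new bond, and C4-O8 breaks. O8-C2 rises to a double bond, and C2-S3 drops to a single bond.

Reaction energies are differences between the reactant and the product, each at its lowest located minimum; all energies are electronic energies in the gas phase; the two levels differ in how the energy is computed, not in the structures: the geometries are those of B3LYP-D3(BJ)/def2-SVP.

From M06-2X/def2-TZVP to ωB97M-V/def2-TZVP this step's reaction energy goes from -13.6 kcal/mol to -14.9 kcal/mol; the shift is -1.3 kcal/mol.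

Within the class, over 253 counted steps, the shift has a median of -1.2 kcal/mol, eight of ten from -1.5 kcal/mol to -1.1 kcal/mol; this step is among those counted and lies inside that span.

Given a further step of the class, its reaction energy at M06-2X/def2-TZVP less 1.2 kcal/mol stands for the one at ωB97M-V/def2-TZVP, allowing 0.3 kcal/mol, that span's farthest reach from its median; the margin is on the shift between the two levels alone, not on how accurate either level is.

Applied to this step, the rule turns -13.6 kcal/mol into -14.8 kcal/mol (less 1.2 kcal/mol); the calculation at ωB97M-V/def2-TZVP has -14.9 kcal/mol, 0.1 kcal/mol away, inside the margin; if the 1.2 kcal/mol is left out, the gap comes to 1.3 kcal/mol.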